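A: Start from the drawn reactant, `C#[C:7]/[C:3]([NH2:9])=[CH:1]/C`. C3 carries three things: the amino nitrogen N9, the alkyne carbon C7, and the double bond to C1. C1 bears a methyl group and one hydrogen.

B: And the product, `C#CC(C)[C-]=[NH2+]`?

A: There C7 sits on C1. The ethynyl group has moved from one alkene carbon to its neighbour. C1-C7 forms and C3-C7 breaks. C3-C1 drops to a single bond, and C3-N9 rises to a double bond. As drawn, C3 ends with a negative formal charge and N9 with a positive one, and C3 keeps only two neighbours.

B: So at the saddle point C7 is in contact with both carbons?

A: Yes. At the transition state C1, C3 and C7 make a three-membered ring of reacting atoms. N9 stays outside that ring, and with it the C3-N9 bond.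

B: Then the open questions. How high is the barrier for this shift of the ethynyl group? And how does that number differ when other levels are applied as single points to the optimised saddle point and the minima on both sides?

A: The convention comes before any energy: the level is B3LYP-D3(BJ)/def2-SVP in the gas phase and the energies are given in electronic energy, unless something else is named; a barrier is counted from the minimum at the reactant end of the path.

B: Begin with the dispersion term, then take the other levels in turn.

A: For the dispersion term, at B3LYP-D3(BJ)/def2-SVP, in electronic energy, the D3(BJ) dispersion term moves the barrier, counted from the minimum at the reactant end of the path, by 0.2 kcal/mol, which counts as about the same.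

B: Next level.

A: Here, set against B3LYP-D3(BJ)/def2-SVP, M06-2X/def2-TZVP//B3LYP-D3(BJ)/def2-SVP raises the barrier, counted from the minimum at the reactant end of the path, by 2.5 kcal/mol, both in electronic energy in the gas phase.

B: And the remaining one?

A: For that one, set against B3LYP-D3(BJ)/def2-SVP, ωB97M-V/def2-TZVP//B3LYP-D3(BJ)/def2-SVP raises the barrier, counted from the minimum at the reactant end of the path, by 3.5 kcal/mol, both in electronic energy in the gas phase.

B: Now the barriers themselves, in the same order of levels.

A: In the calculation, keeping the structures of the saddle point and of the minima on both sides as B3LYP-D3(BJ)/def2-SVP gave them, the barrier in electronic energy above the minimum at the reactant end of the path in the gas phase is 65.1 kcal/mol at B3LYP-D3(BJ)/def2-SVP, 65.4 kcal/mol at B3LYP/def2-SVP, 67.7 kcal/mol at M06-2X/def2-TZVP and 68.7 kcal/mol at ωB97M-V/def2-TZVP.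

B: The product is drawn with separated formal charges. Where does it lie relative to the reactant, level by level?

A: At the geometry's own level the step has a 34.4 kcal/mol reaction energy in electronic energy between the minima at the two ends of the path at B3LYP-D3(BJ)/def2-SVP in the gas phase. Leaving the dispersion term out, the computed value is a 34.7 kcal/mol reaction energy in electronic energy between the minima at the two ends of the path at B3LYP/def2-SVP//B3LYP-D3(BJ)/def2-SVP in the gas phase.

B: And the two single-point levels with the other basis set?

A: The first of them yields a 32.2 kcal/mol reaction energy in electronic energy between the minima at the two ends of the path at M06-2X/def2-TZVP//B3LYP-D3(BJ)/def2-SVP in the gas phase. The second comes out with a 30.2 kcal/mol reaction energy in electronic energy between the minima at the two ends of the path at ωB97M-V/def2-TZVP//B3LYP-D3(BJ)/def2-SVP in the gas phase.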